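`C[SiH:1](C)[O:9]/[CH:4]=[CH:5]\[C:7](c1c(F)c(F)c(F)c(F)c1F)=[O:8]`

Two methyl groups and one hydrogen sit on the silicon atom Si1 of `C[SiH:1](C)[O:9]/[CH:4]=[CH:5]\[C:7](c1c(F)c(F)c(F)c(F)c1F)=[O:8]`, and its fourth bond goes to O9. O9 is in turn attached to C4, a carbon that carries one hydrogen and is joined by a double bond to C5. C5 also carries one hydrogen, and its other neighbour is C7, a carbonyl carbon whose oxygen is O8. The third substituent on C7 is a pentafluorophenyl group. That group is a benzene ring with five fluorine atoms, one on each carbon that is not bound to the chain. Read along the chain, the atoms run O9, C4, C5, C7, O8, so the two oxygens stand at opposite ends of a five-atom path that holds two double bonds, C5-C4 and O8-C7.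

The product as drawn is `C[SiH:1](C)[O:8]/[C:7](c1c(F)c(F)c(F)c(F)c1F)=[CH:5]\[CH:4]=[O:9]`. Here Si1 stands on O8, and O9 is a carbonyl oxygen on C4, which keeps its hydrogen. The methyl groups and the hydrogen on silicon are unchanged, and the pentafluorophenyl group stays on C7. The drawing therefore asks for one migration of silicon from one oxygen to the other, with the double bonds exchanging places. No carbon-carbon bond breaks, and the chain of three carbons remains intact. The oxygen that held silicon becomes a carbonyl oxygen, and the carbonyl oxygen becomes the one that holds silicon. How high is the barrier to this migration?

No structure was relaxed in a solvent: each number there rests on single points at the gas-phase geometries and is set against the gas phase; energies are electronic, at B3LYP-D3(BJ)/def2-SVP, the barrier counted from the minimum at the reactant end of the path; 0.5 kcal/mol or less counts as about the same. For the migration of Si1 from O9 to O8, the calculation gives a barrier of 9.0 kcal/mol in the gas phase. With the conductor-like model, acetonitrile lowers the barrier by 0.7 kcal/mol; toluene lowers it by 0.4 kcal/mol: the second counts as about the same as in the gas phase. With SMD, acetonitrile lowers the barrier by 0.9 kcal/mol; toluene lowers it by 0.3 kcal/mol: the second counts as about the same as in the gas phase. Which of the two continuum models is used, the conductor-like one or SMD, moves the barrier by no more than 0.5 kcal/mol for either solvent. The charges are IAO charges. The labelled atoms are, as drawn, the silicon Si1, the two oxygens O8 and O9, and the chain carbons C4, C5 and C7: O8-Si1 forms, O9-Si1 breaks, C7-C5 rises to a double bond, C4-O9 rises to a double bond, O8-C7 drops to a single bond and C5-C4 drops to a single bond. At the transition state the labelled atoms bear about as much charge, signs aside, as at the reactant end of the path. Take 100 steps computed alike whose labelled atoms bear about as much charge, signs aside, at the transition state: acetonitrile in the conductor-like model lowers the barrier in 46 of them, leaves it about the same in 36 and raises it in 18; this step is among the 46 with the lower barrier; in SMD acetonitrile lowers this step's barrier.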